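Read from left to right, `C=C[N:7]=[N+:9]=[N-:8].CCOC[C:2]#[CH:6]>>C=C[n:7]1[n:9][n:8][cH:6][c:2]1COCC` calls for two new bonds, N7-C2 and N8-C6. The step drawn here, read from left to right, is a 1,3-dipolar cycloaddition of an azide to an alkyne.

N7 is the azide nitrogen that carries the vinyl group, N8 is the terminal nitrogen of `C=C[N:7]=[N+:9]=[N-:8]`, and N9 stands between them. C2 and C6 are the two carbons of the triple bond in `[CH:6]#[C:2]COCC`: C2 carries the ethoxymethyl group and C6 carries a hydrogen. Neither pair of atoms comes apart, as N9 stays bonded to N8 and C2 stays bonded to C6. The product `C=C[n:7]1[n:9][n:8][cH:6][c:2]1COCC` has a five-membered ring of N7, N9, N8, C6 and C2, with the vinyl group on N7 and the ethoxymethyl group on C2.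

At which level were the structures found? The saddle point and the minima on both sides were optimised at B3LYP-D3(BJ)/def2-SVP in the gas phase. Every other level named below is a single point on those structures.

How high is the barrier at the geometry's own level? Unless something else is named, barriers are counted from the separated molecules and given in electronic energy, in the gas phase, at B3LYP-D3(BJ)/def2-SVP. The calculation finds a barrier of 10.0 kcal/mol at B3LYP-D3(BJ)/def2-SVP in the gas phase, in electronic energy, above the separated molecules.

What separates the two ends of the step? The optimised structures come with a -74.7 kcal/mol reaction energy at B3LYP-D3(BJ)/def2-SVP in the gas phase, in electronic energy, between the separate, relaxed molecules of the two sides.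

What does B3LYP/6-31G(d) make of this saddle point? A single point there yields a barrier of 15.7 kcal/mol at B3LYP/6-31G(d)//B3LYP-D3(BJ)/def2-SVP in the gas phase, in electronic energy, above the separated molecules. For the two ends of the step, the calculation has a -70.2 kcal/mol reaction energy at B3LYP/6-31G(d)//B3LYP-D3(BJ)/def2-SVP in the gas phase, in electronic energy, between the separate, relaxed molecules of the two sides. From B3LYP-D3(BJ)/def2-SVP to B3LYP/6-31G(d)//B3LYP-D3(BJ)/def2-SVP the barrier, counted from the separated molecules, rises by 5.7 kcal/mol; both barriers are in electronic energy in the gas phase.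

Which numbers belong to PBE0-D3(BJ)/def2-TZVP, where both the functional and the basis set differ from those of the geometry's own level? The saddle point now stands at a barrier of 14.3 kcal/mol at PBE0-D3(BJ)/def2-TZVP//B3LYP-D3(BJ)/def2-SVP in the gas phase, in electronic energy, above the separated molecules. The two ends of the step are separated by a -77.0 kcal/mol reaction energy at PBE0-D3(BJ)/def2-TZVP//B3LYP-D3(BJ)/def2-SVP in the gas phase, in electronic energy, between the separate, relaxed molecules of the two sides. From B3LYP-D3(BJ)/def2-SVP to PBE0-D3(BJ)/def2-TZVP//B3LYP-D3(BJ)/def2-SVP the barrier, counted from the separated molecules, rises by 4.3 kcal/mol; both barriers are in electronic energy in the gas phase.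

The two remaining levels share a basis set. What does M06-2X/6-311+G(d,p) assign to the step? Its single points yield a barrier of 17.1 kcal/mol at M06-2X/6-311+G(d,p)//B3LYP-D3(BJ)/def2-SVP in the gas phase, in electronic energy, above the separated molecules. For the two ends, they yield a -73.3 kcal/mol reaction energy at M06-2X/6-311+G(d,p)//B3LYP-D3(BJ)/def2-SVP in the gas phase, in electronic energy, between the separate, relaxed molecules of the two sides. From B3LYP-D3(BJ)/def2-SVP to M06-2X/6-311+G(d,p)//B3LYP-D3(BJ)/def2-SVP the barrier, counted from the separated molecules, rises by 7.1 kcal/mol; both barriers are in electronic energy in the gas phase.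

And ωB97X-D/6-311+G(d,p), the remaining level? Here the step has a barrier of 16.9 kcal/mol at ωB97X-D/6-311+G(d,p)//B3LYP-D3(BJ)/def2-SVP in the gas phase, in electronic energy, above the separated molecules. Its two ends are separated by a -74.9 kcal/mol reaction energy at ωB97X-D/6-311+G(d,p)//B3LYP-D3(BJ)/def2-SVP in the gas phase, in electronic energy, between the separate, relaxed molecules of the two sides. From B3LYP-D3(BJ)/def2-SVP to ωB97X-D/6-311+G(d,p)//B3LYP-D3(BJ)/def2-SVP the barrier, counted from the separated molecules, rises by 6.9 kcal/mol; both barriers are in electronic energy in the gas phase.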